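A dimethylamide group sits next to the reacting atoms of `CN(C)C(=O)[C@H]1C[C@H:5]2[N:2]=[N:1][C@@H:7]1[CH:4]=[N:3]2>>CN(C)C(=O)[C@H]1C[CH:5]=[N:3][CH:4]=[CH:7]1.[N:1]#[N:2]`. The step drawn here, read from left to right, is a retro-Diels-Alder loss of dinitrogen from the bicyclic adduct of an azine and an alkene.

What is the reactant? It is a bicyclic molecule with two bridgehead carbons, C5 and C7, and each of them bears one hydrogen. Three bridges of two atoms each join these carbons. In one bridge, N1 and N2 share a double bond, with N1 on C7 and N2 on C5. In another, C4 and N3 share a double bond, with C4 on C7 and N3 on C5. The third bridge is made of two saturated carbons. Any two bridges make up a six-membered ring.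

Where does the dimethylamide group stand? Its carbonyl carbon is bonded to the saturated carbon attached to C7, and that carbon bears one hydrogen. The other saturated carbon is a methylene group attached to C5. Among the reacting atoms, C4 bears one hydrogen, and N1, N2 and N3 bear none. Hydrogen is the one substituent on the six reacting atoms.

Which bonds change? Two bonds break, C7-N1 and N2-C5, and no bond forms between atoms that were apart. N1-N2 rises to a triple bond, which makes N1 and N2 the dinitrogen molecule. C7-C4 rises to a double bond, C5-N3 rises to a double bond, and N3-C4 drops to a single bond.

What is new in the organic product, `CN(C)C(=O)[C@@H]1[CH:7]=[CH:4][N:3]=[CH:5]C1`? One six-membered ring remains, with N3 as its one nitrogen, and C5, C4 and C7 each bear one hydrogen. The dimethylamide group stays on its saturated carbon, now the one stereocentre of the ring.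

Both barriers count from the reactant at its lowest located minimum, at B3LYP-D3(BJ)/def2-SVP, with geometries and harmonic frequencies of that level, as an ideal gas at 298.15 K and 1 atm; in this class one molecule passes through the saddle point. The Gibbs free energy of activation is the electronic barrier plus the changes in zero-point energy and thermal enthalpy, plus the entropy term, which is minus the temperature times the change in entropy. The barrier goes from 7.4 kcal/mol in electronic energy to 5.2 kcal/mol in free energy: by -2.2 kcal/mol. By itself the entropy term is -0.5 kcal/mol: on one molecule's way to the saddle point, translation and nearly all rotation stay as they were. Four in five of 214 counted reactions of the class show a correction from -2.4 kcal/mol to -1.9 kcal/mol, median -2.2 kcal/mol; here it lies inside that range. Taking 2.2 kcal/mol off the electronic barrier of each of these reactions gave the one in free energy to within 0.3 kcal/mol in at least four cases in five: the margin to keep. Here: 5.2 kcal/mol with the median correction, 5.2 kcal/mol by the calculation: 0.0 kcal/mol apart, inside the margin.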